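Bonds to make in `C[C:4](C)=[N+:9]=[N-:8].C/[N:3]=[CH:6]/CC(F)(F)F>>C[C:4]1(C)[N:9]=[N:8][N:3](C)[C@H:6]1CC(F)(F)F`: C4-C6 and N8-N3. C4-N9 drops to a single bond. C6-N3 drops to a single bond. Reading the product side: C4 carries its two methyl groups, N3 its methyl group and C6 its hydrogen and trifluoroethyl chain, and C4, N9, N8, N3 and C6 make up a ring of five atoms. As drawn, from left to right, this step is a 1,3-dipolar cycloaddition of a diazo compound to an imine.

Open points for my later self: how high is the climb to the saddle point, and what happens to that number when I swap the kind of energy, the level or the medium? And where does the step end?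

What follows is electronic energy at ωB97M-V/def2-TZVP on geometries from B3LYP-D3(BJ)/def2-SVP in the gas phase, with each barrier counted from the separated molecules, wherever nothing else is named. On that footing the calculation finds a 16.4 kcal/mol barrier at ωB97M-V/def2-TZVP//B3LYP-D3(BJ)/def2-SVP in the gas phase, in electronic energy, above the separated molecules.

Now the kinds of energy, one at a time, same saddle point throughout. Zero-point energy comes in and the figure is an 18.0 kcal/mol barrier at ωB97M-V/def2-TZVP//B3LYP-D3(BJ)/def2-SVP in the gas phase, in electronic energy with zero-point energy, above the separated molecules. The enthalpy of activation is the enthalpy difference between the transition state and the reactants, that is, electronic energy plus the zero-point, thermal and pressure-volume terms. Here that quantity comes out as a 17.1 kcal/mol barrier at ωB97M-V/def2-TZVP//B3LYP-D3(BJ)/def2-SVP in the gas phase, in enthalpy, above the separated molecules. The next stop is free energy, with a 31.2 kcal/mol barrier at ωB97M-V/def2-TZVP//B3LYP-D3(BJ)/def2-SVP in the gas phase, in free energy (harmonic, 1 atm), above the separated molecules. Redoing the low modes gives a 31.9 kcal/mol barrier at ωB97M-V/def2-TZVP//B3LYP-D3(BJ)/def2-SVP in the gas phase, in free energy (low modes after Grimme, 1 atm), above the separated molecules. Moving the standard state, the harmonic treatment has a 29.4 kcal/mol barrier at ωB97M-V/def2-TZVP//B3LYP-D3(BJ)/def2-SVP in the gas phase, in free energy (harmonic, 1 M), above the separated molecules. That standard state with the low modes redone has a 30.0 kcal/mol barrier at ωB97M-V/def2-TZVP//B3LYP-D3(BJ)/def2-SVP in the gas phase, in free energy (low modes after Grimme, 1 M), above the separated molecules.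

Next, hold the geometries and swap the level. One set of structures, the saddle point and the minima on both sides as optimised at B3LYP-D3(BJ)/def2-SVP, gives a barrier in electronic energy above the separated molecules in the gas phase of 13.8 kcal/mol at B3LYP-D3(BJ)/def2-SVP, 12.4 kcal/mol at B3LYP-D3(BJ)/6-31G(d), 14.6 kcal/mol at M06-2X/6-31G(d), 13.2 kcal/mol at PBE0-D3(BJ)/def2-SVP and 16.4 kcal/mol at ωB97M-V/def2-TZVP. The shifts against the geometry's own level come one at a time. Keeping the functional and swapping the basis, set against B3LYP-D3(BJ)/def2-SVP, B3LYP-D3(BJ)/6-31G(d)//B3LYP-D3(BJ)/def2-SVP lowers the barrier, counted from the separated molecules, by 1.4 kcal/mol; both barriers are in electronic energy in the gas phase. Next in line, set against B3LYP-D3(BJ)/def2-SVP, M06-2X/6-31G(d)//B3LYP-D3(BJ)/def2-SVP moves the barrier, counted from the separated molecules, by 0.8 kcal/mol: the two values count as about the same; both barriers are in electronic energy in the gas phase. Last of the three, set against B3LYP-D3(BJ)/def2-SVP, PBE0-D3(BJ)/def2-SVP//B3LYP-D3(BJ)/def2-SVP moves the barrier, counted from the separated molecules, by 0.6 kcal/mol: the two values count as about the same; both barriers are in electronic energy in the gas phase.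

Two media remain, each under two continuum models. First of them, the barrier, counted from the separated molecules, falls by 1.2 kcal/mol on the way from the gas phase into a conductor-like polarizable continuum model of acetonitrile, at B3LYP-D3(BJ)/def2-SVP, in electronic energy. Second model, same medium: the barrier, counted from the separated molecules, falls by 1.5 kcal/mol on the way from the gas phase into the SMD (solvation model based on density) continuum model of acetonitrile, at B3LYP-D3(BJ)/def2-SVP, in electronic energy. Then the other medium: the barrier, counted from the separated molecules, moves by 0.6 kcal/mol on the way from the gas phase into a conductor-like polarizable continuum model of toluene, at B3LYP-D3(BJ)/def2-SVP, in electronic energy: the two values count as about the same. And with its second model, the barrier, counted from the separated molecules, moves by 0.2 kcal/mol on the way from the gas phase into the SMD (solvation model based on density) continuum model of toluene, at B3LYP-D3(BJ)/def2-SVP, in electronic energy: the two values count as about the same.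

Now the far end of the path. The calculation has a reaction energy of -22.3 kcal/mol at B3LYP-D3(BJ)/def2-SVP in the gas phase, in electronic energy, between the minima at the two ends of the path. The step shows a reaction energy of -27.6 kcal/mol at ωB97M-V/def2-TZVP//B3LYP-D3(BJ)/def2-SVP in the gas phase, in electronic energy, between the minima at the two ends of the path.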